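Start with what sits on the reacting atoms in `F/[CH:2]=[CH:7]/[CH:1]=[CH2:6].Fc1ccc(C[CH:4]=[O:8])cc1>>Fc1ccc(C[C@@H:4]2[C@H:2](F)[CH:7]=[CH:1][CH2:6][O:8]2)cc1`. C2, one end of the diene, carries a fluorine, while C6, the other end, carries hydrogens alone. C4 is the aldehyde carbon, tied through a methylene to a fluorinated benzene ring, and O8 is its oxygen. The step drawn here, read from left to right, is a hetero-Diels-Alder reaction of a diene with a heterodienophile. C2-C4 and C6-O8 form. C4-O8, C2-C7 and C1-C6 drop to single bonds, and C7-C1 rises to a double bond. The new ring is six-membered and holds O8. The transition state in question is the endo one.

From the structures one would expect a poor electronic match. The forecaster reasoned that an aldehyde with no strong withdrawing group or Lewis acid would be a sluggish partner. It argued that the fluorine would make C6 the nucleophilic end. The forecaster judged that the pairing drawn here would be a mismatch. That mismatch should add to the reluctance of a carbonyl to take part. The forecaster expected a clear release of energy from trading two pi bonds for two sigma bonds. It reasoned that a strong carbonyl pi bond would keep that release smaller than in carbon-only cases. It thought that moving fluorine from a vinyl position to a saturated ring carbon would cost a little as well.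

To put figures on this, unless something else is named, an energy here is an electronic energy at ωB97M-V/def2-TZVP on geometries from B3LYP-D3(BJ)/def2-SVP in the gas phase and a barrier is counted from the separated molecules. The calculation gives a 24.5 kcal/mol barrier in electronic energy above the separated molecules at ωB97M-V/def2-TZVP//B3LYP-D3(BJ)/def2-SVP in the gas phase. As for the height of the climb, the blind forecast of 33.0 kcal/mol for the barrier in electronic energy above the separated molecules at ωB97M-V/def2-TZVP//B3LYP-D3(BJ)/def2-SVP in the gas phase came out 8.5 kcal/mol too high.

A chemist planning a reaction wants to know what that figure becomes once the molecules vibrate and move. The next rung is a 26.7 kcal/mol barrier in electronic energy with zero-point energy above the separated molecules at ωB97M-V/def2-TZVP//B3LYP-D3(BJ)/def2-SVP in the gas phase. Enthalpy comes in as a 25.6 kcal/mol barrier in enthalpy above the separated molecules at ωB97M-V/def2-TZVP//B3LYP-D3(BJ)/def2-SVP in the gas phase. The quantity that enters the rate of a step is the cost of reaching the saddle point once heat and disorder are both counted. Here that cost appears as a 40.9 kcal/mol barrier in free energy (harmonic, 1 atm) above the separated molecules at ωB97M-V/def2-TZVP//B3LYP-D3(BJ)/def2-SVP in the gas phase. Treating the low modes differently yields a 41.3 kcal/mol barrier in free energy (low modes after Grimme, 1 atm) above the separated molecules at ωB97M-V/def2-TZVP//B3LYP-D3(BJ)/def2-SVP in the gas phase. A change of standard state brings a 39.0 kcal/mol barrier in free energy (harmonic, 1 M) above the separated molecules at ωB97M-V/def2-TZVP//B3LYP-D3(BJ)/def2-SVP in the gas phase. With both changes the figure stands as a 39.4 kcal/mol barrier in free energy (low modes after Grimme, 1 M) above the separated molecules at ωB97M-V/def2-TZVP//B3LYP-D3(BJ)/def2-SVP in the gas phase.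

Now the starting point. The two molecules also form a complex at the reactant end of the path, and from that minimum the same saddle point sits at a 28.2 kcal/mol barrier in electronic energy above the complex of the two partners at ωB97M-V/def2-TZVP//B3LYP-D3(BJ)/def2-SVP in the gas phase. The free-energy count from there comes to a 32.7 kcal/mol barrier in free energy (harmonic, 1 M) above the complex of the two partners at ωB97M-V/def2-TZVP//B3LYP-D3(BJ)/def2-SVP in the gas phase. Counted from the complex of the two partners the barrier in electronic energy at B3LYP-D3(BJ)/def2-SVP in the gas phase is 6.1 kcal/mol higher than counted from the separated molecules. One caution: in a basis of this size each partner borrows the other's basis functions once the two are close, which lowers the complex and the transition state by a few kcal/mol against the separated molecules (basis-set superposition).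

That leaves where the step leads. The geometry level returns a -19.8 kcal/mol reaction energy in electronic energy between the minima at the two ends of the path at B3LYP-D3(BJ)/def2-SVP in the gas phase. The path itself shows a -21.4 kcal/mol reaction energy in electronic energy between the minima at the two ends of the path at ωB97M-V/def2-TZVP//B3LYP-D3(BJ)/def2-SVP in the gas phase. The step has a -26.6 kcal/mol reaction energy in electronic energy between the separate, relaxed molecules of the two sides at ωB97M-V/def2-TZVP//B3LYP-D3(BJ)/def2-SVP in the gas phase. The blind forecast of -18.0 kcal/mol for the reaction energy in electronic energy between the separate, relaxed molecules of the two sides at ωB97M-V/def2-TZVP//B3LYP-D3(BJ)/def2-SVP in the gas phase came out 8.6 kcal/mol too high.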